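In the sulfenate `CN(C)c1ccc(C[S:9][O:1][CH2:8][C:3]#[CH:2])cc1`, S9 carries a para-(dimethylamino)benzyl group through its benzylic methylene and is singly bonded to O1, and O1 is bonded to the methylene carbon C8. C8 stands on the alkyne carbon C3, and the triple bond runs from C3 to C2, a terminal carbon with one hydrogen. The other side of the step is the sulfoxide `CN(C)c1ccc(C[S@:9]([CH:2]=[C:3]=[CH2:8])=[O:1])cc1`, an isomer of the sulfenate. The step drawn here, read from left to right, is a [2,3]-sigmatropic rearrangement of a propargylic sulfenate to an allenyl sulfoxide.

In the sulfoxide, S9 has three neighbours: the benzylic methylene, O1 and C2. It is drawn as a stereocentre with one defined configuration, a feature absent from the sulfur of the sulfenate. C2 bears one hydrogen and opens the allene, C3 stands in the middle of that allene with a double bond on each side, and C8 closes it as a terminal methylene. New on the product side is C2-S9, which joins the sulfur to the carbon at the other end of the chain from O1. C8-O1 breaks, and O1 ends as a terminal oxygen on S9. O1-S9 rises to a double bond, and C3-C8 rises to a double bond. C2-C3, a triple bond in the reactant, is a double bond in the product. Neither species carries a formal charge as drawn.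

By reaction energy is meant the difference between the reactant and the product, each at its lowest located minimum; one set of geometries, optimised at B3LYP-D3(BJ)/def2-SVP, serves both levels; electronic energies in the gas phase are used throughout. For this step the calculation gives a reaction energy of 2.1 kcal/mol at B3LYP-D3(BJ)/def2-SVP and of -4.7 kcal/mol at ωB97M-V/def2-TZVP: the reaction energy shifts by -6.8 kcal/mol; the reaction energy's sign turns between the two levels. In this class, with 89 steps counted, the shift has its median at -7.8 kcal/mol; -9.2 kcal/mol to -6.7 kcal/mol holds eight of ten; this step, one of those counted, lies inside that span. Given a further step of the class, the reaction energy at ωB97M-V/def2-TZVP is estimated as the one at B3LYP-D3(BJ)/def2-SVP less 7.8 kcal/mol, allowing 1.4 kcal/mol (how far that span reaches from its median); the margin is on the shift between the two levels alone, not on how accurate either level is. On this step: 2.1 kcal/mol less 7.8 kcal/mol gives -5.7 kcal/mol; at ωB97M-V/def2-TZVP the calculation gives -4.7 kcal/mol; the two values lie 1.0 kcal/mol apart, inside the margin.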